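I have the reaction `[CH2:3]=[N+:5]=[N-:6].FC(F)(F)[N:8]=[CH2:4]>>FC(F)(F)[N:8]1[N:6]=[N:5][CH2:3][CH2:4]1` in front of me: which bonds have to be made and broken, and how high is its barrier?

Two bonds have to be made, C3-C4 and N6-N8, and neither molecule loses an atom, so no bond breaks outright. The step drawn here, read from left to right, is a 1,3-dipolar cycloaddition of a diazo compound to an imine.

Take the two molecules one at a time. `[CH2:3]=[N+:5]=[N-:6]` is the diazo compound, a chain of three heavy atoms: C3, N5 and N6. C3 is a methylene end with two hydrogens and nothing else. It is double-bonded to N5, which carries the formal positive charge, and N5 is double-bonded to N6, the terminal nitrogen, which carries the formal negative charge. `[CH2:4]=[N:8]C(F)(F)F` is the imine. Its C4 is also a methylene end, double-bonded to N8, and N8 bears the trifluoromethyl group as its one substituent.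

The two ends of the diazo chain are the atoms that take up the imine: C3 bonds to C4, and N6 bonds to N8. C3-N5 drops to a single bond, and C4-N8 drops to a single bond. The product, `FC(F)(F)[N:8]1[CH2:4][CH2:3][N:5]=[N:6]1`, is a ring of five atoms, closed by the new C3-C4 and N6-N8 bonds. N8 now bears the trifluoromethyl group and two ring neighbours, C4 and N6. C3 and C4 are adjacent methylene groups, the double bond of the ring lies between N5 and N6, and the formal charges are gone.

On geometries from B3LYP-D3(BJ)/def2-SVP throughout: electronic energies in the gas phase, with barriers from the separated molecules. The barrier of this step: 10.9 kcal/mol at B3LYP/def2-SVP; 6.0 kcal/mol at B3LYP-D3(BJ)/def2-SVP; the move, -4.9 kcal/mol. Among the 54 steps of its class computed alike the median move is -8.5 kcal/mol; between -10.2 kcal/mol and -6.6 kcal/mol lie eight of ten: this step lies over the upper end of that span. The barrier at B3LYP/def2-SVP with the class's median added came within 1.9 kcal/mol of the barrier at B3LYP-D3(BJ)/def2-SVP in eight of ten or more of these steps: allow for as much on a next step of the class. For this step the sum is 2.4 kcal/mol and the barrier at B3LYP-D3(BJ)/def2-SVP 6.0 kcal/mol: 3.6 kcal/mol apart, outside the allowance; without the median added the miss is 4.9 kcal/mol; this step is itself among the 54 steps counted.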